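What could the forecaster see, and what not? It saw the two structures, the list of bonds that change, and the method that was going to be applied. It saw no energy, no distance, no bond order. I start from the same place.

The reactant is `[H]/N=[CH:7]\[C:4](C)=[CH2:5]`. The product is `C[C:4]([CH3:5])=[C:7]=N`. I read the labels. H7 stands on the imine carbon C7. C7 is joined to C4. C4 bears a methyl group and the methylene end C5. In the product the former H7 stands on C5. That fixes the two main events: C7-H7 breaks, and C5-H7 forms. The drawn skeleton answers in turn. C4-C7 rises to a double bond. C4-C5 drops to a single bond. C7 and C5 both hang on C4, so the hydrogen crosses over one carbon only. With H7, C7, C4 and C5, the reacting atoms form a ring of four atoms.

Now the forecaster's line of thought, which I retell before I look at anything. The forecaster reasoned that a hydrogen passing over a ring this small would find poor overlap with both ends at once. It reasoned that the ring would also force tight angles at the middle carbon. The forecaster thought that the nitrogen lone pair and the methyl group might help somewhat, but that neither would take the penalty away. The barrier was therefore expected to be very high. On the geometry, the forecaster argued that the two carbon ends are alike enough that the hydrogen should sit about midway. It expected H7 to stay slightly closer to the carbon it leaves than to the carbon it reaches. The forecaster judged the saddle point to be central in character.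

I commit to the order of questions: geometry, then bonding, then energy.

Where is the hydrogen? I begin with the bond that is made. The optimised saddle point has a C5-H7 distance of 1.51 Å at the transition state. The forecast of 1.47 Å for C5-H7 was 0.04 Å too short, which counts as a hit. Then the bond that is given up. In the same structure I find a C7-H7 distance of 1.41 Å. On this second distance, the forecast of 1.40 Å for C7-H7 was 0.01 Å too short, which counts as a hit. For reference, the starting structure has a C7-H7 distance of 1.10 Å at the reactant end of the path, and the end structure has a C5-H7 distance of 1.10 Å at the product end of the path.

How does the hydrogen move at that point? The saddle point carries a single imaginary frequency of 1762i cm-1. Within that mode, C5-H7 makes up 50% of the stretching of the two forming and breaking bonds in the imaginary mode.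

Next the bonding. I need a convention here: by bond order is meant the Wiberg bond order in the IAO basis, by charge the IAO charge, at B3LYP-D3(BJ)/def2-SVP. The hydrogen is held on both sides, with a bond order of 0.45 for C5-H7 at the transition state and a bond order of 0.46 for C7-H7. The skeleton shows a bond order of 1.48 for C4-C7 and a bond order of 1.32 for C4-C5. How far along is each bond to hydrogen? C5-H7 has covered 46% of the way to its product bond order. C7-H7 has covered 51% of the way to its product bond order. As a mean, the two forming and breaking bonds have made 48% of their change in bond order on average. That brings me to the place of the saddle point on the path: the blind forecast that the transition state would be central holds: the saddle point is central.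

One more check on the course of the path. The path has a single stage, and along the path C7-H7 and C5-H7 change together.

Energy comes at the end. The convention, stated once: what follows is electronic energy at ωB97M-V/def2-TZVP on geometries from B3LYP-D3(BJ)/def2-SVP in the gas phase wherever nothing else is named, with each barrier counted from the minimum at the reactant end of the path. Between the two ends the calculation finds a reaction energy in electronic energy between the minima at the two ends of the path at ωB97M-V/def2-TZVP//B3LYP-D3(BJ)/def2-SVP in the gas phase that comes to 6.3 kcal/mol. How high is the pass between them? The computed path has a barrier in electronic energy above the minimum at the reactant end of the path at ωB97M-V/def2-TZVP//B3LYP-D3(BJ)/def2-SVP in the gas phase that comes to 82.2 kcal/mol. The blind forecast of 78.0 kcal/mol for the barrier in electronic energy above the minimum at the reactant end of the path at ωB97M-V/def2-TZVP//B3LYP-D3(BJ)/def2-SVP in the gas phase was 4.2 kcal/mol too low.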